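What the forecaster could see was the drawing of the reaction, the bonds that change, the level and the medium; what it could not see was any number from the calculation. The drawing is `C[C:2](C)=[CH2:7].[H]/N=[CH:5]/[O:6]N>>[H]/N=[CH:5]/[C:2](C)(C)[CH2:7][O:6]N`. Partner A is `[H]/N=[CH:5]/[O:6]N`, which bears C5 and O6, and partner B is `[CH2:7]=[C:2](C)C`, which bears C2 and C7.

On the left, C5 carries the imine nitrogen and is bonded to O6, and O6 carries an amino group. C2 carries two methyl groups and is double-bonded to the methylene end C7. On the right, C2-C5 and C7-O6 are new bonds, C5-O6 breaks and C2-C7 drops to a single bond. The reacting atoms C2, C5, O6 and C7 form a ring of four atoms at the transition state.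

From this the forecaster expected a hard step. The forecaster thought that a ring of four atoms would be cramped and orbitally disfavored. It concluded that the geometry would weigh on the barrier. The forecaster reasoned that the imine nitrogen would make C5 electrophilic. It expected the alkene to approach C5 with C5-O6 lengthening. The forecaster argued that the methyl groups on C2 would leave any positive character on the primary carbon C7. It inferred that this would push the step toward a less polar path with a still greater barrier. The forecaster reasoned that the step would release energy, and that this would keep the transition state from being late. It expected a central transition state, with C2-C5 and C7-O6 both still stretched. It guessed a figure for the barrier and a length for each of these two bonds.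

Now the optimised structures. The path runs in one stage. At the saddle point the calculation has C2-C5 measuring 1.91 Å at the transition state, set against C2-C5 measuring 1.52 Å at the product end of the path. The blind forecast of 2.10 Å for C2-C5 at the transition state is 0.19 Å longer than the calculated value. On the oxygen side of the ring, the optimised structure shows C7-O6 measuring 1.88 Å, set against C7-O6 measuring 1.41 Å at the product end of the path. For this contact, the blind forecast of 2.15 Å for C7-O6 at the transition state is 0.27 Å longer than the calculated value. The bond that has to go runs from C5-O6 measuring 1.34 Å at the reactant end of the path to C5-O6 measuring 1.58 Å at the transition state.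

To judge how far each bond has come, I need a yardstick: the charges are IAO charges and the bond orders are of Wiberg's kind, in the IAO basis, at B3LYP-D3(BJ)/def2-SVP. On that footing the saddle point carries C2-C5 with a bond order of 0.50 at the transition state, C7-O6 with a bond order of 0.42 and C5-O6 with a bond order of 0.70. The old double bond appears as C2-C7 with a bond order of 1.26. In terms of progress, C2-C5 has covered 51% of the way to its product bond order, C7-O6 has covered 43% of the way to its product bond order and C5-O6 has covered 38% of the way to its product bond order. On average the three forming and breaking bonds stand at 44% of their change in bond order. Turning to where the saddle point sits on the path, the blind forecast that the transition state would be central holds: the saddle point is central.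

Next comes what the step costs. The level is ωB97M-V/def2-TZVP//B3LYP-D3(BJ)/def2-SVP in the gas phase and the energies are given in electronic energy, unless something else is named; a barrier is counted from the complex of the two partners. The electronic distortion energy of partner A at B3LYP-D3(BJ)/def2-SVP in the gas phase, 34.7 kcal/mol, is larger than that of partner B, 14.1 kcal/mol. For the frontier orbitals, the gap from the HOMO of partner B to the LUMO of partner A at B3LYP-D3(BJ)/def2-SVP, 7.0 eV, is smaller than the gap from the HOMO of partner A to the LUMO of partner B at B3LYP-D3(BJ)/def2-SVP, 8.0 eV. From one end of the step to the other the calculation gives a reaction energy of -7.2 kcal/mol in electronic energy between the minima at the two ends of the path at ωB97M-V/def2-TZVP//B3LYP-D3(BJ)/def2-SVP in the gas phase. That leaves the climb itself. With the saddle point and the minima on both sides kept as optimised at B3LYP-D3(BJ)/def2-SVP, the barrier in electronic energy above the complex of the two partners in the gas phase comes to 62.8 kcal/mol at B3LYP-D3(BJ)/def2-SVP, 68.1 kcal/mol at M06-2X/def2-TZVP and 66.6 kcal/mol at ωB97M-V/def2-TZVP. The blind forecast of 42.0 kcal/mol for the barrier in electronic energy above the complex of the two partners at ωB97M-V/def2-TZVP//B3LYP-D3(BJ)/def2-SVP in the gas phase lies 24.6 kcal/mol under the calculated value.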